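`CN(C)C(=O)[C@:7]1(C)[CH2:3][O:6][C:8]1=O`

The bonds that have to change are C7-C3, O6-C8, C7-C8 and C3-O6, all four of them in the ring of `CN(C)C(=O)[C@:7]1(C)[CH2:3][O:6][C:8]1=O>>CN(C)C(=O)[C:7](C)=[C:8]=O.[CH2:3]=[O:6]`. C7-C3 and O6-C8 break. C7-C8 rises to a double bond, and C3-O6 rises to a double bond. C7 bears a methyl group and the dimethylamide group, C8 carries the carbonyl oxygen of the lactone, and C3 is a methylene end joined to O6. The atoms C7 and C8 end up in one product, and C3 and O6 in the other.

As drawn, from left to right, this step is a [2+2] cycloreversion of a beta-lactone to a ketene and a carbonyl compound.

How high is the saddle point that separates the ring from the two fragments? Is that height a single number, or does it move with the kind of energy in which it is quoted? Numbers call for a convention: barriers are counted from the reactant at its lowest located minimum; unless something else is named they are given in electronic energy, in the gas phase, at ωB97M-V/def2-TZVP//B3LYP-D3(BJ)/def2-SVP. On that footing the calculation places the saddle point at a 62.8 kcal/mol barrier in electronic energy above the reactant at its lowest located minimum at ωB97M-V/def2-TZVP//B3LYP-D3(BJ)/def2-SVP in the gas phase.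

The vibrations of the molecule enter next, beginning with their zero-point contribution. The same saddle point then stands at a 58.8 kcal/mol barrier in electronic energy with zero-point energy above the reactant at its lowest located minimum at ωB97M-V/def2-TZVP//B3LYP-D3(BJ)/def2-SVP in the gas phase. Thermal contributions are the following correction, and they bring the step to a 59.5 kcal/mol barrier in enthalpy above the reactant at its lowest located minimum at ωB97M-V/def2-TZVP//B3LYP-D3(BJ)/def2-SVP in the gas phase. Alongside this quantity comes its shift: going from electronic energy to enthalpy at B3LYP-D3(BJ)/def2-SVP in the gas phase lowers the barrier, counted from the reactant at its lowest located minimum, by 3.2 kcal/mol.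

The next kind of energy to consider is the free energy. For this step the calculation yields a 57.8 kcal/mol barrier in free energy (harmonic, 1 atm) above the reactant at its lowest located minimum at ωB97M-V/def2-TZVP//B3LYP-D3(BJ)/def2-SVP in the gas phase. Its shift can be stated in the same way: going from electronic energy to free energy (harmonic, 1 atm) at B3LYP-D3(BJ)/def2-SVP in the gas phase lowers the barrier, counted from the reactant at its lowest located minimum, by 5.0 kcal/mol.

The treatment of the low vibrational modes is a further choice. The alternative treatment gives a 58.1 kcal/mol barrier in free energy (low modes after Grimme, 1 atm) above the reactant at its lowest located minimum at ωB97M-V/def2-TZVP//B3LYP-D3(BJ)/def2-SVP in the gas phase.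

A standard state is the reference at which a free energy is quoted, and for a dissolved species that reference is a fixed molar concentration in place of a fixed pressure. With this reference the step shows a 57.8 kcal/mol barrier in free energy (harmonic, 1 M) above the reactant at its lowest located minimum at ωB97M-V/def2-TZVP//B3LYP-D3(BJ)/def2-SVP in the gas phase. The corresponding value for the alternative treatment of the low modes is a 58.1 kcal/mol barrier in free energy (low modes after Grimme, 1 M) above the reactant at its lowest located minimum at ωB97M-V/def2-TZVP//B3LYP-D3(BJ)/def2-SVP in the gas phase.

At the end of the path stand `CC(=C=O)C(=O)N(C)C` and `C=O`. For this end point the calculation yields a reaction energy of 27.8 kcal/mol in electronic energy between the minima at the two ends of the path at B3LYP-D3(BJ)/def2-SVP in the gas phase. Its companion value is a reaction energy of 31.0 kcal/mol in electronic energy between the minima at the two ends of the path at ωB97M-V/def2-TZVP//B3LYP-D3(BJ)/def2-SVP in the gas phase.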